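The question is which molecules stand on the two sides of this step and which bonds between named atoms are new or gone. The drawing `O=C(C(F)(F)F)[C@H:6]([CH3:9])[O:1][CH:7]=[O:8]>>O=C(C(F)(F)F)[CH:6]=[CH2:9].[O:1]=[CH:7][OH:8]` puts a ketone carbonyl carbon, itself bearing a trifluoromethyl group, on C6, next to O1, C9 and one hydrogen; C9 is a methyl carbon with three hydrogens, H9 among them; C7 carries one hydrogen, O1 and a double bond to O8. The step drawn here, read from left to right, is an ester pyrolysis (syn elimination of an acid from a carboxylic or carbonic ester). The left side is one molecule, `[CH3:9][C@H:6]([O:1][CH:7]=[O:8])C(=O)C(F)(F)F`: a formate ester joined through O1 to C6, and C6 is a stereocentre as drawn. The right side is two molecules. One is `[CH2:9]=[CH:6]C(=O)C(F)(F)F`, a ketone with a trifluoromethyl group on one side of its carbonyl and a vinyl group on the other, C9 being the methylene end of that vinyl group. The other is `[O:1]=[CH:7][OH:8]`, formic acid, in which O1 is the carbonyl oxygen and O8 the hydroxyl oxygen carrying H9. New on the product side is O8-H9. Gone are C9-H9 and C6-O1. H9 passes from C9 to O8. C9-C6 rises to a double bond, O1-C7 rises to a double bond, and C7-O8 drops to a single bond. Electronic energies in the gas phase are used throughout; a reaction energy is the difference between the separate, relaxed molecules of the two sides; the geometries come from B3LYP-D3(BJ)/def2-SVP and stay the same at both levels. For this step the calculation gives a reaction energy of 17.9 kcal/mol at B3LYP-D3(BJ)/def2-SVP and of 12.0 kcal/mol at B3LYP-D3(BJ)/def2-TZVP, a shift of -5.9 kcal/mol. Over 220 counted steps of this class, the median shift is -5.3 kcal/mol and eight of ten fall between -6.3 kcal/mol and -4.7 kcal/mol; among those counted, this step lies inside that span. For a further step in this class, the class's rule gives its reaction energy at B3LYP-D3(BJ)/def2-TZVP as the one at B3LYP-D3(BJ)/def2-SVP less 5.3 kcal/mol, allowing 1.0 kcal/mol (how far the span above reaches from its median); such a margin covers the move from one level to the other and says nothing of the error left at the second. For this step the rule yields 17.9 kcal/mol less 5.3 kcal/mol, that is 12.6 kcal/mol, against 12.0 kcal/mol at B3LYP-D3(BJ)/def2-TZVP; 0.6 kcal/mol apart, inside the margin.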